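Let us put the whole step on the board: `CO[B-:9](OC)([c:5]1ccc([N+](=O)[O-])cc1)[N:3](C)[Cl:1]>>CO[B:9](OC)[N:3](C)[c:5]1ccc([N+](=O)[O-])cc1.[Cl-:1]`. Start with the left-hand side. The boron atom B9 carries four groups as drawn: two methoxy groups, the benzene ring through C5, and the nitrogen N3. It also bears the formal negative charge. N3 carries a methyl group and the chlorine Cl1. A nitro group stands para to C5 on the ring. Now the right-hand side. B9 has three groups and no formal charge: the two methoxy groups and N3. The ring now hangs on N3, and chloride stands apart as a free anion. Three bonds change: C5-N3 forms, C5-B9 breaks, N3-Cl1 breaks. The step drawn here, read from left to right, is a shift of carbon from boron to nitrogen with loss of chloride.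

Three questions lie open for us. How high is the barrier at this one saddle point? From which starting point do we count it? And what becomes of the number when we keep the geometries and change the level of theory?

Before any energy stands on the board, we write down the setting, unless another is named: electronic energy, ωB97M-V/def2-TZVP//B3LYP-D3(BJ)/ma-def2-SVP (with p functions on hydrogen), a conductor-like polarizable continuum model of tetrahydrofuran, with a barrier measured from the reactant at its lowest located minimum; the geometries were optimised in that medium too. In the calculation, the saddle point carries a 24.3 kcal/mol barrier in electronic energy above the reactant at its lowest located minimum at ωB97M-V/def2-TZVP//B3LYP-D3(BJ)/ma-def2-SVP (with p functions on hydrogen) in a conductor-like polarizable continuum model of tetrahydrofuran.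

Now the count itself. The path also has a minimum at its reactant end, and that minimum is a starting point of its own. Counted from there, the same saddle point carries a 21.8 kcal/mol barrier in electronic energy above the minimum at the reactant end of the path at ωB97M-V/def2-TZVP//B3LYP-D3(BJ)/ma-def2-SVP (with p functions on hydrogen) in a conductor-like polarizable continuum model of tetrahydrofuran.

Next we leave the geometries alone and go through the levels of theory at hand. The barrier in electronic energy above the reactant at its lowest located minimum in a conductor-like polarizable continuum model of tetrahydrofuran, always with the saddle point and the minima on both sides as optimised at B3LYP-D3(BJ)/ma-def2-SVP (with p functions on hydrogen), comes to 14.3 kcal/mol at B3LYP-D3(BJ)/ma-def2-SVP (with p functions on hydrogen), 25.2 kcal/mol at M06-2X/def2-TZVP, 20.9 kcal/mol at PBE0-D3(BJ)/def2-TZVP, 22.9 kcal/mol at ωB97X-D/def2-TZVP and 24.3 kcal/mol at ωB97M-V/def2-TZVP.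

Last, we look at where the step leads. On the right of the board stand the neutral boron compound and chloride. The step has a reaction energy of -68.5 kcal/mol in electronic energy between the minima at the two ends of the path at ωB97M-V/def2-TZVP//B3LYP-D3(BJ)/ma-def2-SVP (with p functions on hydrogen) in a conductor-like polarizable continuum model of tetrahydrofuran. The path shows a reaction energy of -77.7 kcal/mol in electronic energy between the minima at the two ends of the path at B3LYP-D3(BJ)/ma-def2-SVP (with p functions on hydrogen) in a conductor-like polarizable continuum model of tetrahydrofuran.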